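Start with what sits on the reacting atoms. The nitrone `C1CC1[N+:5](=[CH2:7])[O-:8]` has a bare methylene carbon, C7, double-bonded to N5, and N5 also carries a cyclopropyl group and the oxygen O8. The alkyne `C[C:6]#[C:3]c1cccnc1` has two different ends: C6 carries a methyl group and C3 carries a pyridine ring. The reacting ends of the nitrone are C7 and O8, and the ends of the triple bond are C6 and C3, so the partners can line up in two ways.

Path 1 is drawn as `C1CC1[N+:5](=[CH2:7])[O-:8].C[C:6]#[C:3]c1cccnc1>>C[C:6]1=[C:3](c2cccnc2)[O:8][N:5](C2CC2)[CH2:7]1`. Here C7-C6 forms and O8-C3 forms, which puts the oxygen on the carbon bearing the pyridine ring and the methylene next to the carbon bearing the methyl group. Path 2 is drawn as `C1CC1[N+:5](=[CH2:7])[O-:8].C[C:6]#[C:3]c1cccnc1>>C[C:6]1=[C:3](c2cccnc2)[CH2:7][N:5](C2CC2)[O:8]1`. Here C7-C3 forms and O8-C6 forms, which puts the oxygen on the carbon bearing the methyl group and the methylene next to the ring-bearing carbon. Both products have a five-membered ring made of C7, N5, O8 and the two alkyne carbons, with a double bond left between those alkyne carbons. On each path C7-N5 drops to a single bond.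

The forecaster reasoned that the carbon-carbon bond would be the more advanced of the two new bonds. It reasoned that the alkyne carbon still waiting for the oxygen would carry partial radical and cationic character. It thought that the carbon bearing the pyridine ring would tolerate this best, since the ring could delocalize it. The forecaster reasoned that path 1 would leave C3 in that waiting role until the oxygen closed on it. The forecaster argued that path 2 would force C7 onto C3 directly, and that the oxygen would close on the methyl end with nothing to gain from delocalization. The forecaster expected that path 1 would have the lower barrier.

The level is ωB97M-V/def2-TZVP//B3LYP-D3(BJ)/def2-SVP in the gas phase, the energies are given in electronic energy and a barrier is counted from the separated molecules, unless something else is named. On the two barriers, the blind forecast that path 1 would have the lower barrier does not hold: the barrier in electronic energy above the separated molecules at ωB97M-V/def2-TZVP//B3LYP-D3(BJ)/def2-SVP in the gas phase on path 2, 14.1 kcal/mol, and that on path 1, 14.8 kcal/mol, are about the same.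

Next, what each path looks like at its transition state, where the reacting atoms form a ring of five atoms. Charges are IAO charges and bond orders are Wiberg bond orders in the IAO basis, at B3LYP-D3(BJ)/def2-SVP. Take path 1: the optimised structure has C7-C6 at 2.09 Å and O8-C3 at 2.26 Å at the transition state of path 1. At the transition state of path 1, O8-C3 is less advanced than C7-C6. In path 2 the pair of new bonds is a different one, and the structure has C7-C3 at 2.19 Å and O8-C6 at 2.06 Å at the transition state of path 2. At the transition state of path 2, C7-C3 and O8-C6 are about equally far along. The transition state is early in both paths.

Side by side, the barrier in electronic energy above the separated molecules at ωB97M-V/def2-TZVP//B3LYP-D3(BJ)/def2-SVP in the gas phase of path 1 and that of path 2 lie 0.7 kcal/mol apart, which counts as about the same. Path 2 and path 1 lie too close to name a winner.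

Now the atoms of the nitrone ends. The two paths are about the same in the charge on C7 and the charge on O8, all at the transition state. The two alkyne carbons carry different groups, and they are worth reading one at a time. For the ring-bearing carbon, path 1 has a charge of -0.02 e on C3 at the transition state of path 1, and path 2 has a charge of -0.12 e on C3 at the transition state of path 2. For the methyl-bearing carbon, the calculation has a charge of -0.06 e on C6 at the transition state of path 1, beside a charge of 0.05 e on C6 at the transition state of path 2.

For the finished rings, the reaction energy in electronic energy between the separate, relaxed molecules of the two sides at ωB97M-V/def2-TZVP//B3LYP-D3(BJ)/def2-SVP in the gas phase on path 1, -49.1 kcal/mol, is higher than that on path 2, -51.2 kcal/mol. Finally, for the same two transition states, the barrier in electronic energy above the separated molecules at B3LYP-D3(BJ)/def2-SVP in the gas phase on path 2, 10.0 kcal/mol, and that on path 1, 9.3 kcal/mol, are about the same.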